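`C[N:2]=[N+:8]=[N-:4].COC[C:1](C(=O)OC)=[CH2:6]`

Two bonds have to be made: N2-C6 forms and N4-C1 forms. No bond breaks outright. I hold on to that and look at the two molecules.

The azide is `C[N:2]=[N+:8]=[N-:4]`. N2 carries the methyl group, N8 is the middle nitrogen with the formal positive charge, N4 is the terminal nitrogen with the formal negative charge. The alkene is `COC[C:1](C(=O)OC)=[CH2:6]`. C6 is the methylene end. C1 bears the ester group and the methoxymethyl group. So the substituted nitrogen goes to the unsubstituted carbon, and the terminal nitrogen goes to the carbon with two substituents.

I draw the product: `COC[C@:1]1(C(=O)OC)[N:4]=[N:8][N:2](C)[CH2:6]1`. C6-C1 drops to a single bond. N2-N8 drops to a single bond. C1 is now a carbon with four different neighbours. I trace the new cycle atom by atom: C1, N4, N8, N2, C6, back to C1. At the saddle point the reacting atoms form a ring of five atoms, and the ester carbonyl group is s-cis to the reacting C6-C1 double bond.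

Now I need energies, and I fix the convention: the level is B3LYP-D3(BJ)/def2-SVP in the gas phase and the energies are given in electronic energy, unless something else is named; a barrier is counted from the separated molecules. The saddle point and the minima on both sides were optimised there. Every other level is a single point on those geometries.

What do I want to know? How high is the barrier at the geometry's own level? What does each other level give for it? By how much does each differ from the home value?

I start at home, where I find a 10.2 kcal/mol barrier in electronic energy above the separated molecules at B3LYP-D3(BJ)/def2-SVP in the gas phase. I keep the name and change the basis set, and the result is a 14.4 kcal/mol barrier in electronic energy above the separated molecules at B3LYP-D3(BJ)/def2-TZVP//B3LYP-D3(BJ)/def2-SVP in the gas phase. Next name on my list, and the calculation gives a 14.3 kcal/mol barrier in electronic energy above the separated molecules at M06-2X/6-311+G(d,p)//B3LYP-D3(BJ)/def2-SVP in the gas phase. The third name comes with three basis sets. I take them one by one. I note a 14.9 kcal/mol barrier in electronic energy above the separated molecules at ωB97X-D/6-311+G(d,p)//B3LYP-D3(BJ)/def2-SVP in the gas phase. Then there is a 13.6 kcal/mol barrier in electronic energy above the separated molecules at ωB97X-D/def2-SVP//B3LYP-D3(BJ)/def2-SVP in the gas phase. Then I write down an 18.0 kcal/mol barrier in electronic energy above the separated molecules at ωB97X-D/def2-TZVP//B3LYP-D3(BJ)/def2-SVP in the gas phase.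

Now the shifts against home, same order. Going from B3LYP-D3(BJ)/def2-SVP to B3LYP-D3(BJ)/def2-TZVP//B3LYP-D3(BJ)/def2-SVP, in electronic energy in the gas phase, raises the barrier, counted from the separated molecules, by 4.2 kcal/mol. Going from B3LYP-D3(BJ)/def2-SVP to M06-2X/6-311+G(d,p)//B3LYP-D3(BJ)/def2-SVP, in electronic energy in the gas phase, raises the barrier, counted from the separated molecules, by 4.1 kcal/mol. Going from B3LYP-D3(BJ)/def2-SVP to ωB97X-D/6-311+G(d,p)//B3LYP-D3(BJ)/def2-SVP, in electronic energy in the gas phase, raises the barrier, counted from the separated molecules, by 4.6 kcal/mol. Going from B3LYP-D3(BJ)/def2-SVP to ωB97X-D/def2-SVP//B3LYP-D3(BJ)/def2-SVP, in electronic energy in the gas phase, raises the barrier, counted from the separated molecules, by 3.4 kcal/mol. Going from B3LYP-D3(BJ)/def2-SVP to ωB97X-D/def2-TZVP//B3LYP-D3(BJ)/def2-SVP, in electronic energy in the gas phase, raises the barrier, counted from the separated molecules, by 7.8 kcal/mol.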